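Student: I see several barriers quoted for `O=C1CC[N+:8](=[CH2:1])[N-:2]1.Cl[C:5]#[CH:4]>>O=C1CC[N:8]2[CH2:1][CH:4]=[C:5](Cl)[N:2]12`, so which number is "the barrier"?

Tutor: Start from the bonds. C1-C4 and N2-C5 form, and C1-N8 drops to a single bond. C4-C5 is drawn triple on the left and double on the right. The chlorine stays on C5. The product holds two five-membered rings, where the left side drew one.

The step drawn here, read from left to right, is a 1,3-dipolar cycloaddition of an azomethine imine to an alkyne.

Your question then splits into plainer ones. How high does the saddle point stand above the two separated molecules? How far does that height move when the kind of energy changes? How far does it move when the method changes on the same geometries? And where does the step end?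

We need a convention to begin with: what follows is electronic energy at ωB97M-V/def2-TZVP on geometries from B3LYP-D3(BJ)/def2-SVP in the gas phase, with each barrier counted from the separated molecules, wherever nothing else is named. On that footing the saddle point carries a barrier of 10.1 kcal/mol above the separated molecules, in electronic energy at ωB97M-V/def2-TZVP//B3LYP-D3(BJ)/def2-SVP in the gas phase.

Now walk through the kinds of energy. Zero-point energy comes in with a barrier of 11.0 kcal/mol above the separated molecules, in electronic energy with zero-point energy at ωB97M-V/def2-TZVP//B3LYP-D3(BJ)/def2-SVP in the gas phase. Seen as a shift, the barrier, counted from the separated molecules, moves by 0.9 kcal/mol when electronic energy with zero-point energy takes the place of electronic energy at B3LYP-D3(BJ)/def2-SVP in the gas phase: the two values count as about the same.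

The enthalpy of activation is the difference in enthalpy between the saddle point and the separated molecules at the chosen temperature. For this quantity the calculation has a barrier of 10.4 kcal/mol above the separated molecules, in enthalpy at ωB97M-V/def2-TZVP//B3LYP-D3(BJ)/def2-SVP in the gas phase. Seen the same way, the barrier, counted from the separated molecules, moves by 0.3 kcal/mol when enthalpy takes the place of electronic energy at B3LYP-D3(BJ)/def2-SVP in the gas phase: the two values count as about the same.

Free energy opens with a barrier of 22.4 kcal/mol above the separated molecules, in free energy (harmonic, 1 atm) at ωB97M-V/def2-TZVP//B3LYP-D3(BJ)/def2-SVP in the gas phase. As a shift, the barrier, counted from the separated molecules, rises by 12.3 kcal/mol when free energy (harmonic, 1 atm) takes the place of electronic energy at B3LYP-D3(BJ)/def2-SVP in the gas phase. A change of standard state gives a barrier of 20.5 kcal/mol above the separated molecules, in free energy (harmonic, 1 M) at ωB97M-V/def2-TZVP//B3LYP-D3(BJ)/def2-SVP in the gas phase. Here the barrier, counted from the separated molecules, rises by 10.4 kcal/mol when free energy (harmonic, 1 M) takes the place of electronic energy at B3LYP-D3(BJ)/def2-SVP in the gas phase.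

Treating the low modes after Grimme brings a barrier of 22.4 kcal/mol above the separated molecules, in free energy (low modes after Grimme, 1 atm) at ωB97M-V/def2-TZVP//B3LYP-D3(BJ)/def2-SVP in the gas phase. For this treatment, the barrier, counted from the separated molecules, rises by 12.3 kcal/mol when free energy (low modes after Grimme, 1 atm) takes the place of electronic energy at B3LYP-D3(BJ)/def2-SVP in the gas phase. With both changes in place the step has a barrier of 20.5 kcal/mol above the separated molecules, in free energy (low modes after Grimme, 1 M) at ωB97M-V/def2-TZVP//B3LYP-D3(BJ)/def2-SVP in the gas phase. In that case, the barrier, counted from the separated molecules, rises by 10.4 kcal/mol when free energy (low modes after Grimme, 1 M) takes the place of electronic energy at B3LYP-D3(BJ)/def2-SVP in the gas phase.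

Now keep the geometries and change the method. Side by side, one set of structures, the saddle point and the minima on both sides as optimised at B3LYP-D3(BJ)/def2-SVP, gives a barrier in electronic energy above the separated molecules in the gas phase of 5.9 kcal/mol at B3LYP-D3(BJ)/def2-SVP, 4.8 kcal/mol at PBE0-D3(BJ)/def2-SVP, 7.8 kcal/mol at PBE0-D3(BJ)/def2-TZVP, 10.4 kcal/mol at ωB97X-D/6-311+G(d,p) and 10.1 kcal/mol at ωB97M-V/def2-TZVP. Taken one at a time, from B3LYP-D3(BJ)/def2-SVP to PBE0-D3(BJ)/def2-SVP//B3LYP-D3(BJ)/def2-SVP the barrier, counted from the separated molecules, falls by 1.1 kcal/mol; both barriers are in electronic energy in the gas phase. Going on, from B3LYP-D3(BJ)/def2-SVP to PBE0-D3(BJ)/def2-TZVP//B3LYP-D3(BJ)/def2-SVP the barrier, counted from the separated molecules, rises by 1.9 kcal/mol; both barriers are in electronic energy in the gas phase. Likewise, from B3LYP-D3(BJ)/def2-SVP to ωB97X-D/6-311+G(d,p)//B3LYP-D3(BJ)/def2-SVP the barrier, counted from the separated molecules, rises by 4.5 kcal/mol; both barriers are in electronic energy in the gas phase.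

That leaves the end of the step. The step has a reaction energy that comes to -57.3 kcal/mol between the minima at the two ends of the path, in electronic energy at B3LYP-D3(BJ)/def2-SVP in the gas phase. It also has a reaction energy that comes to -57.2 kcal/mol between the minima at the two ends of the path, in electronic energy at ωB97M-V/def2-TZVP//B3LYP-D3(BJ)/def2-SVP in the gas phase.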